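`CC[C:5]#[N+:2][O-:4].O=C/[CH:8]=[CH:9]/C(F)(F)F>>CC[C:5]1=[N:2][O:4][C@H:9](C(F)(F)F)[C@H:8]1C=O`

`CC[C:5]#[N+:2][O-:4].O=C/[CH:8]=[CH:9]/Cl>>CC[C:5]1=[N:2][O:4][C@H:9](Cl)[C@H:8]1C=O`

The two reactions drawn here belong to one class: read from left to right, each is a 1,3-dipolar cycloaddition of a nitrile oxide to an alkene.

Both reactions start from the same nitrile oxide. Its carbon C5 carries an ethyl group and is triply bonded to N2, which bears the formal positive charge, and N2 is joined to the terminal oxygen O4, which bears the formal negative charge. The alkene is built alike in both: C8 and C9 are joined by a double bond, each carries one hydrogen, and C8 carries a formyl group.

In the trifluoromethyl member and the chloro member alike, C5-C8 forms between the nitrile oxide carbon and the formyl-bearing alkene carbon, and O4-C9 forms between the oxygen and the other alkene carbon. No bond breaks as drawn: C8-C9 drops to a single bond, C5-N2 is a double bond in the product, and the formal charges on N2 and O4 are gone.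

The one change sits on C9, an atom that takes a new bond: the trifluoromethyl member has a trifluoromethyl group there, attached through its carbon, and the chloro member has a chlorine atom attached directly. Each product is a five-membered ring closed through C5, N2, O4, C9 and C8, with C8 and C9 drawn as stereocentres.

The barriers are told in electronic energy, all of them at B3LYP-D3(BJ)/def2-SVP; one set of geometries, from the gas phase, serves both media; which barrier is the lower is said only for gaps over 1.0 kcal/mol; the two barriers have one kind of zero: the separated molecules.

In the gas phase the barrier is 2.8 kcal/mol for the trifluoromethyl member and 6.4 kcal/mol for the chloro member: the two lie 3.6 kcal/mol apart, and the trifluoromethyl member has the lower barrier.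

The trifluoromethyl member comes to a barrier of 5.4 kcal/mol in a conductor-like polarizable continuum model of acetonitrile, the chloro member to one of 9.3 kcal/mol; the trifluoromethyl member's is the lower by 3.9 kcal/mol.

The barriers move by +2.6 kcal/mol for the trifluoromethyl member and by +2.9 kcal/mol for the chloro member between the gas phase and the conductor-like model of acetonitrile; with its sign, as the chloro member's barrier less the trifluoromethyl member's, the gap reads +3.6 kcal/mol and then +3.9 kcal/mol: a move of 0.3 kcal/mol.

Taking the counted pairs of the class together, 781 pairs of 884 reactions, barriers move by 1.6 kcal/mol in the median, gaps by 0.3 kcal/mol, each taken without its sign; in eight of ten pairs the gap moves by 0.7 kcal/mol at most; of the 445 pairs whose gap is called in the gas phase, the order is kept in the conductor-like model of acetonitrile by 388, turned round by 1 and too close to call for 56; the count holds this pair too.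

Where a further pair of the class comes in, the gap in the gas phase carries over to the conductor-like model of acetonitrile as it is, within 0.7 kcal/mol in eight cases of ten; a barrier by itself moves by 1.6 kcal/mol in the median, at least twice as far as a gap (0.3 kcal/mol); what is counted is how the change of medium carries through a pair, not the error of the continuum model.

For this pair the gap's move is 0.3 kcal/mol: within the 0.7 kcal/mol of eight in ten; the order of the two holds, with the trifluoromethyl member the lower in the gas phase as in the conductor-like model of acetonitrile.

How often such an estimate holds was counted on some computed cases of the class; for further cases it may hold less often.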